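Start with what sits on the atoms that will react. In the diazo compound `CC[CH:5]=[N+:8]=[N-:4]`, C5 carries an ethyl group and one hydrogen. It is bonded to the middle nitrogen N8, which is bonded in turn to the end nitrogen N4. As drawn, N8 has the formal plus charge and N4 the formal minus charge. In the alkyne `C[C:7]#[C:1]c1ccccn1`, the triple bond runs between C7 and C1. C7 carries a methyl group. C1 carries a pyridine ring, attached through the ring carbon next to the ring nitrogen. Each alkyne carbon already has one group on it, and C5 has one as well.

The diazo compound has two ends that can bond, C5 and N4, and the alkyne has two carbons to receive them. That gives two ways to close the ring. Path 2 is drawn as `CC[CH:5]=[N+:8]=[N-:4].C[C:7]#[C:1]c1ccccn1>>CC[C@@H:5]1[N:8]=[N:4][C:7](C)=[C:1]1c1ccccn1`. Its new bonds are C5-C1 and N4-C7. The pyridine ring lands on the ring carbon next to C5, and the methyl group on the ring carbon bonded to N4, giving `CC[C@@H]1N=NC(C)=C1c1ccccn1`. Path 1 is drawn as `CC[CH:5]=[N+:8]=[N-:4].C[C:7]#[C:1]c1ccccn1>>CC[C@@H:5]1[N:8]=[N:4][C:1](c2ccccn2)=[C:7]1C`. Its new bonds are C5-C7 and N4-C1. Here the methyl group lands on the ring carbon next to C5, and the pyridine ring on the carbon bonded to N4, giving `CC[C@@H:5]1[N:8]=[N:4][C:1](c2ccccn2)=[C:7]1C`. Both products have a ring of five atoms, with the two nitrogens bonded to each other. On both paths C5-N8 drops to a single bond, and the triple bond of the alkyne ends as the double bond of the ring. The two products are isomers, differing only in where the methyl group and the pyridine ring sit.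

From the structures alone, one would expect the ethyl-bearing diazo compound to act as an electron-rich partner. The forecaster reasoned that C5 was the nucleophilic end and N4 the weaker partner. The forecaster reasoned that the pyridine ring would pull density from the triple bond, so attack should fall on C7, because negative character at C1 would spread into the ring. The forecaster argued that the methyl group on C7 would do little to counter this. The forecaster judged that pairing C5 with C7 would keep the ethyl group apart from the pyridine ring. The forecaster thought that path 2 would put the weaker nitrogen end on the more electrophilic carbon. The forecaster expected that path 1 would have the lower barrier, and that the gap would be clear but not large, because the alkyne was only modestly polarised.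

Unless something else is named, barriers are counted from the separated molecules and given in electronic energy, in the gas phase, at ωB97M-V/def2-TZVP//B3LYP-D3(BJ)/def2-SVP. The blind forecast that path 1 would have the lower barrier does not hold: the barrier in electronic energy above the separated molecules at ωB97M-V/def2-TZVP//B3LYP-D3(BJ)/def2-SVP in the gas phase on path 1, 15.2 kcal/mol, is higher than that on path 2, 12.1 kcal/mol. Now the gap. The blind forecast of 2.5 kcal/mol for the gap by which path 1 would lie below the other, both barriers taken in electronic energy above the separated molecules at ωB97M-V/def2-TZVP//B3LYP-D3(BJ)/def2-SVP in the gas phase, came out 5.6 kcal/mol too large.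

What do the two saddle points look like? On each path the reacting atoms form a ring of five atoms at the transition state. The optimised structure of path 2 has 2.26 Å for C5-C1 and 2.38 Å for N4-C7 at the transition state of path 2. The bond orders are of Wiberg's kind, in the IAO basis, at B3LYP-D3(BJ)/def2-SVP. Going by those orders, C5-C1 has made 28% of its change in bond order at the transition state of path 2, and N4-C7 has made 20% of its change in bond order. Path 1 has 2.19 Å for C5-C7 and 2.45 Å for N4-C1 at the transition state of path 1. In bond order, C5-C7 has made 32% of its change in bond order, and N4-C1 has made 18% of its change in bond order. The transition state is early in both paths.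

Now put the two barriers side by side. In the calculation, the barrier in electronic energy above the separated molecules at ωB97M-V/def2-TZVP//B3LYP-D3(BJ)/def2-SVP in the gas phase of path 1 lies 3.1 kcal/mol above that of path 2. Path 2 is favoured over path 1, of the paths computed.

The method used for the geometries gives its own pair of barriers. For that pair, the barrier in electronic energy above the separated molecules at B3LYP-D3(BJ)/def2-SVP in the gas phase on path 2, 8.1 kcal/mol, is lower than that on path 1, 11.9 kcal/mol. Last come the products. The reaction energy in electronic energy between the separate, relaxed molecules of the two sides at ωB97M-V/def2-TZVP//B3LYP-D3(BJ)/def2-SVP in the gas phase on path 2, -61.8 kcal/mol, and that on path 1, -61.5 kcal/mol, are about the same.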